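The nitrile sulfide `COC(=O)C[C:9]#[N+:7][S-:8]` is drawn as a chain of three reacting atoms: C9, then N7 with its formal positive charge, then S8 with its formal negative charge. C9 also carries a methylene group, and that methylene is joined to a methyl ester. The other molecule, `C/[CH:6]=[CH:1]/OC`, is a trans alkene with a double bond between C1 and C6. C1 carries the methoxy group and C6 carries a methyl group.

These two molecules can meet in two orientations. Two bonds form in each, and the pairing of the atoms is what differs. On the methoxy-bearing carbon at sulfur path, C9-C6 and S8-C1 form, giving `COC(=O)C[C:9]1=[N:7][S:8][C@H:1](OC)[C@H:6]1C`. On the methoxy-bearing carbon at carbon path, C9-C1 and S8-C6 form, giving `COC(=O)C[C:9]1=[N:7][S:8][C@@H:6](C)[C@@H:1]1OC`. In both, C1-C6 drops to a single bond, and C9-N7 goes from the triple bond as drawn to a double bond. Each product is a five-membered ring of one sulfur, one nitrogen and three carbons.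

The forecaster reasoned that the oxygen lone pair of the methoxy group would push density onto the remote carbon C6. It reasoned that the alkene would donate into the dipole, and that the dipole's accepting orbital would be concentrated on C9. The forecaster expected the main overlap to lie between C6 and C9, with S8 closing onto C1. The forecaster thought that positive character on C1 would be stabilized by the methoxy oxygen. The reversed pairing was thought to fight the polarization of the alkene. The forecaster expected that the methoxy-bearing carbon at sulfur path would have the lower barrier, and it guessed a definite size for the gap.

Unless something else is named, an energy here is an electronic energy at ωB97M-V/def2-TZVP on geometries from B3LYP-D3(BJ)/def2-SVP in the gas phase, and a barrier is counted from the separated molecules. On the ordering of the two barriers, the blind forecast that the methoxy-bearing carbon at sulfur path would have the lower barrier holds: the barrier in electronic energy above the separated molecules at ωB97M-V/def2-TZVP//B3LYP-D3(BJ)/def2-SVP in the gas phase on the methoxy-bearing carbon at carbon path, 11.1 kcal/mol, is higher than that on the methoxy-bearing carbon at sulfur path, 8.6 kcal/mol. The blind forecast of 4.0 kcal/mol for the gap by which the methoxy-bearing carbon at sulfur path would lie below the other, both barriers taken in electronic energy above the separated molecules at ωB97M-V/def2-TZVP//B3LYP-D3(BJ)/def2-SVP in the gas phase, came out 1.5 kcal/mol too large, which counts as a hit.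

The structures at the two saddle points come next. Bond orders are Wiberg bond orders in the IAO basis and charges are IAO charges, at B3LYP-D3(BJ)/def2-SVP. One saddle point shows C9-C6 at 2.21 Å and S8-C1 at 3.05 Å at the transition state of the methoxy-bearing carbon at sulfur path; the other shows C9-C1 at 2.14 Å and S8-C6 at 2.78 Å at the transition state of the methoxy-bearing carbon at carbon path. The transition state is early in both paths.

Setting the two paths side by side, the barrier in electronic energy above the separated molecules at ωB97M-V/def2-TZVP//B3LYP-D3(BJ)/def2-SVP in the gas phase of the methoxy-bearing carbon at carbon path lies 2.5 kcal/mol above that of the methoxy-bearing carbon at sulfur path. The methoxy-bearing carbon at sulfur path is favoured over the methoxy-bearing carbon at carbon path, of the paths computed. For the two products, the reaction energy in electronic energy between the separate, relaxed molecules of the two sides at ωB97M-V/def2-TZVP//B3LYP-D3(BJ)/def2-SVP in the gas phase on the methoxy-bearing carbon at sulfur path, -53.2 kcal/mol, is lower than that on the methoxy-bearing carbon at carbon path, -51.4 kcal/mol. The barrier in electronic energy above the separated molecules at B3LYP-D3(BJ)/def2-SVP in the gas phase on the methoxy-bearing carbon at sulfur path, 2.6 kcal/mol, is lower than that on the methoxy-bearing carbon at carbon path, 5.3 kcal/mol.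

The charges at the saddle points give a further comparison, beginning with the two ends of the nitrile sulfide. At the carbon end, the charge on C9 at the transition state of the methoxy-bearing carbon at sulfur path, 0.11 e, and that at the transition state of the methoxy-bearing carbon at carbon path, 0.11 e, are about the same. At the sulfur end, the charge on S8 at the transition state of the methoxy-bearing carbon at sulfur path, -0.10 e, is more negative than that at the transition state of the methoxy-bearing carbon at carbon path, -0.03 e. The alkene carbons of one saddle point bear -0.19 e on C6 at the transition state of the methoxy-bearing carbon at sulfur path and 0.09 e on C1. Those of the other bear 0.03 e on C1 at the transition state of the methoxy-bearing carbon at carbon path and -0.16 e on C6.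

Does the charge on S8 at the transition state go along with the barrier here?

In this pair the lower barrier in electronic energy above the separated molecules at ωB97M-V/def2-TZVP//B3LYP-D3(BJ)/def2-SVP in the gas phase goes with the more negative charge on S8 at the transition state.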